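`O=[C:4]([CH:1]=[N+:9]=[N-:5])[CH2:2]CF`

C1 bears one hydrogen and the diazo group, whose inner nitrogen N9 is bonded to C1 and whose outer nitrogen is N5. Next to C1 stands the carbonyl carbon C4, which also holds C2, the start of a two-carbon chain ending in fluorine. The step as drawn is `O=[C:4]([CH:1]=[N+:9]=[N-:5])[CH2:2]CF>>[N:5]#[N:9].O=[C:4]=[CH:1][CH2:2]CF`. C1-N9 breaks, C2-C4 breaks and C2-C1 forms, so the chain moves from C4 to C1, N5 and N9 leave as dinitrogen with N5-N9 rising to a triple bond, and C4-C1 rises to a double bond.

The step drawn here, read from left to right, is a Wolff rearrangement.

How hard should this be? The carbonyl should stabilize the diazo reactant by delocalizing the negative charge of C1, and that conjugation would have to be given up as nitrogen departs. The forecaster reasoned that this would raise the barrier somewhat. The forecaster judged that a primary alkyl carbon would migrate reasonably well, and that the fluorine would be too remote to matter much. The forecaster pictured a high-energy diazo group going over into very stable dinitrogen and a strong cumulated system, so the step should run downhill.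

How high is the climb? For the answer, the level is ωB97M-V/def2-TZVP//B3LYP-D3(BJ)/def2-SVP in the gas phase and the energies are given in electronic energy, unless something else is named; a barrier is counted from the reactant at its lowest located minimum. The calculation arrives at a barrier of 33.2 kcal/mol in electronic energy above the reactant at its lowest located minimum at ωB97M-V/def2-TZVP//B3LYP-D3(BJ)/def2-SVP in the gas phase. The blind forecast of 29.0 kcal/mol for the barrier in electronic energy above the reactant at its lowest located minimum at ωB97M-V/def2-TZVP//B3LYP-D3(BJ)/def2-SVP in the gas phase came out 4.2 kcal/mol too low.

Does that figure stay put from one kind of energy to the next? The free energy of activation is the difference in free energy between the saddle point and the reactant, the quantity that governs the rate of the step. The first correction leaves a barrier of 29.3 kcal/mol in electronic energy with zero-point energy above the reactant at its lowest located minimum at ωB97M-V/def2-TZVP//B3LYP-D3(BJ)/def2-SVP in the gas phase. One rung on stands a barrier of 30.2 kcal/mol in enthalpy above the reactant at its lowest located minimum at ωB97M-V/def2-TZVP//B3LYP-D3(BJ)/def2-SVP in the gas phase. The next rung is a barrier of 27.7 kcal/mol in free energy (harmonic, 1 atm) above the reactant at its lowest located minimum at ωB97M-V/def2-TZVP//B3LYP-D3(BJ)/def2-SVP in the gas phase. A change of standard state brings a barrier of 27.7 kcal/mol in free energy (harmonic, 1 M) above the reactant at its lowest located minimum at ωB97M-V/def2-TZVP//B3LYP-D3(BJ)/def2-SVP in the gas phase. Treating the soft vibrations separately brings a barrier of 28.3 kcal/mol in free energy (low modes after Grimme, 1 atm) above the reactant at its lowest located minimum at ωB97M-V/def2-TZVP//B3LYP-D3(BJ)/def2-SVP in the gas phase. The last entry is a barrier of 28.3 kcal/mol in free energy (low modes after Grimme, 1 M) above the reactant at its lowest located minimum at ωB97M-V/def2-TZVP//B3LYP-D3(BJ)/def2-SVP in the gas phase.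

What do other methods make of the same geometries? Side by side, the barrier in electronic energy above the reactant at its lowest located minimum in the gas phase, always with the saddle point and the minima on both sides as optimised at B3LYP-D3(BJ)/def2-SVP, comes to 44.6 kcal/mol at B3LYP-D3(BJ)/def2-SVP, 38.1 kcal/mol at B3LYP-D3(BJ)/def2-TZVP, 36.6 kcal/mol at M06-2X/6-311+G(d,p), 49.5 kcal/mol at PBE0-D3(BJ)/def2-SVP and 33.2 kcal/mol at ωB97M-V/def2-TZVP. One by one, going from B3LYP-D3(BJ)/def2-SVP to B3LYP-D3(BJ)/def2-TZVP//B3LYP-D3(BJ)/def2-SVP, in electronic energy in the gas phase, lowers the barrier, counted from the reactant at its lowest located minimum, by 6.5 kcal/mol. Going from B3LYP-D3(BJ)/def2-SVP to M06-2X/6-311+G(d,p)//B3LYP-D3(BJ)/def2-SVP, in electronic energy in the gas phase, lowers the barrier, counted from the reactant at its lowest located minimum, by 8.1 kcal/mol. Going from B3LYP-D3(BJ)/def2-SVP to PBE0-D3(BJ)/def2-SVP//B3LYP-D3(BJ)/def2-SVP, in electronic energy in the gas phase, raises the barrier, counted from the reactant at its lowest located minimum, by 4.9 kcal/mol.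

What does a surrounding medium do to the climb? Going from the gas phase to a conductor-like polarizable continuum model of acetonitrile at B3LYP-D3(BJ)/def2-SVP, in electronic energy, moves the barrier, counted from the reactant at its lowest located minimum, by 0.8 kcal/mol, which counts as about the same, and going from the gas phase to the SMD (solvation model based on density) continuum model of acetonitrile at B3LYP-D3(BJ)/def2-SVP, in electronic energy, moves the barrier, counted from the reactant at its lowest located minimum, by 0.2 kcal/mol, which counts as about the same. Going from the gas phase to a conductor-like polarizable continuum model of toluene at B3LYP-D3(BJ)/def2-SVP, in electronic energy, moves the barrier, counted from the reactant at its lowest located minimum, by 0.5 kcal/mol, which counts as about the same, and going from the gas phase to the SMD (solvation model based on density) continuum model of toluene at B3LYP-D3(BJ)/def2-SVP, in electronic energy, moves the barrier, counted from the reactant at its lowest located minimum, by 0.7 kcal/mol, which counts as about the same.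

Where does the step lead? The products come with a reaction energy in electronic energy between the separate, relaxed molecules of the two sides at ωB97M-V/def2-TZVP//B3LYP-D3(BJ)/def2-SVP in the gas phase that comes to -33.5 kcal/mol. As for this quantity, the blind forecast of -36.0 kcal/mol for the reaction energy in electronic energy between the separate, relaxed molecules of the two sides at ωB97M-V/def2-TZVP//B3LYP-D3(BJ)/def2-SVP in the gas phase came out 2.5 kcal/mol too low. The path itself yields a reaction energy in electronic energy between the minima at the two ends of the path at ωB97M-V/def2-TZVP//B3LYP-D3(BJ)/def2-SVP in the gas phase that comes to -34.1 kcal/mol. Beside it stands a reaction energy in electronic energy between the minima at the two ends of the path at B3LYP-D3(BJ)/def2-SVP in the gas phase that comes to -23.9 kcal/mol.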